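`CO[c:4]1[cH:9][cH:6]oc(=O)[cH:8]1.C[C:7]#[C:2]Br>>CO[C:4]1=[CH:9][C@@H:6]2OC(=O)[C@H:8]1[C:2](Br)=[C:7]2C`

`CO[c:4]1[cH:9][cH:6]oc(=O)[cH:8]1.CO[C:2]#[C:7]C>>CO[C:4]1=[CH:9][C@H:6]2OC(=O)[C@@H:8]1[C:2](OC)=[C:7]2C`

The pair shown is made of two reactions of a single class: each time, from left to right as drawn, a Diels-Alder reaction of a 2-pyrone with an alkyne.

The single change between the two structures is the group on C2: a bromine atom in the bromo member, a methoxy group in the methoxy member. On the left-hand side of each reaction stand two molecules: the pyrone, whose ring holds C8, C4, C9 and C6, and an alkyne with C2 and C7 as its triple-bonded carbons. On the right-hand side stands one bicyclic molecule, in which the ring oxygen and the carbonyl carbon of the former pyrone form a bridge between C6 and C8. For both members, the right-hand side has two bonds that the left-hand side lacks: C8-C2 and C6-C7. As drawn, no bond is gone. C4-C9 rises to a double bond, C8-C4 and C9-C6 each drop to a single bond, and C2-C7 drops from a triple to a double bond. The changed group sits directly on an atom whose bonds change, on both sides: on the alkyne carbon C2 at the left, and on the same carbon at the right, where C2 is bonded to C8. It stands next to C7, the carbon that is bonded to C6 on the right-hand side.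

Which member has the lower, that is the more negative, reaction energy is said only for differences above 1.0 kcal/mol; both reaction energies are defined alike: the difference between the separate, relaxed molecules of the two sides, with the left-hand side subtracted; the structures of reactants and products were optimised once, at B3LYP-D3(BJ)/def2-SVP, and both levels use them; the reaction energies compared are electronic ones, for the gas phase.

At M06-2X/def2-TZVP, -35.2 kcal/mol is computed as the reaction energy of the bromo member, -36.2 kcal/mol as that of the methoxy member; the two differ by 1.0 kcal/mol: too close to call.

The bromo member has a reaction energy of -41.2 kcal/mol at ωB97M-V/def2-TZVP, the methoxy member one of -42.5 kcal/mol; the two differ by 1.3 kcal/mol, with the methoxy member the lower.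

The difference, the methoxy member's reaction energy less the bromo member's, is what a formal exchange would cost or give: the methoxy member's reaction forwards together with the bromo member's backwards.

On going from M06-2X/def2-TZVP to ωB97M-V/def2-TZVP the reaction energy of the bromo member shifts by -6.0 kcal/mol, the one of the methoxy member by -6.3 kcal/mol; the difference between the two changes by 0.3 kcal/mol, from -1.0 kcal/mol to -1.3 kcal/mol.

Within the class (550 counted pairs from 320 reactions), the median sizes are 4.8 kcal/mol for the shift of a reaction energy and 0.5 kcal/mol for the change of a difference; in eight pairs out of ten the change stays at 0.8 kcal/mol or less; of 435 pairs with a lower member at M06-2X/def2-TZVP, that member is still the lower at ωB97M-V/def2-TZVP in 402, the other one in none, and the call is too close in 33; the pairs counted for the class include this pair.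

Looking ahead to the next pair of this class, the difference at M06-2X/def2-TZVP is kept as the estimate at ωB97M-V/def2-TZVP, with 0.8 kcal/mol either way covering eight cases out of ten; the ranking is kept in 402 of 435 ranked pairs; one reaction energy alone shifts by 4.8 kcal/mol in the median, at least double the 0.5 kcal/mol of a difference; the counts compare one setting with the other and give no verdict on either level.

Held against that rule, this pair's difference changes by 0.3 kcal/mol, within the rule's 0.8 kcal/mol; no ranking can be given at M06-2X/def2-TZVP; at ωB97M-V/def2-TZVP the methoxy member is the lower.

How often such an estimate holds was counted on some computed cases of the class; for further cases it may hold less often.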